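The bonds to sort out in `C[C:4](=[S:7])[O:3][c:1]1ccc(Br)cc1>>C[C:4]([S:7][c:1]1ccc(Br)cc1)=[O:3]`: C1-S7 has to be made and C1-O3 has to be broken. The step drawn here, read from left to right, is a 1,3 shift of an aryl group from oxygen to sulfur in O-aryl thiono compounds.

The reactant, `C[C:4](=[S:7])[O:3][c:1]1ccc(Br)cc1`, is a thioester with its aryl group on oxygen. C1 is a carbon of a benzene ring: it has two ring carbons as neighbours and O3 as its one partner outside the ring, and the bromine stands on the ring carbon para to it. O3 links C1 to C4. C4 is the thiocarbonyl carbon, bearing a methyl group, a single bond to O3 and a double bond to S7, and S7 has no other partner. Both molecules are neutral as drawn, with the same atoms on each side. The drawing also asks for a change at C4: C4-S7 drops to a single bond, and O3-C4 rises to a double bond. The product, `C[C:4]([S:7][c:1]1ccc(Br)cc1)=[O:3]`, is a thioester with its aryl group on sulfur: S7 now bears C1 and C4, and O3 is a carbonyl oxygen with C4 as its one partner.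

Geometries from B3LYP-D3(BJ)/def2-SVP; on them electronic energies in the gas phase, barriers from the reactant at its lowest located minimum. At B3LYP-D3(BJ)/def2-SVP this step's barrier is 41.7 kcal/mol, at B3LYP-D3(BJ)/def2-TZVP 39.7 kcal/mol: a move by -2.0 kcal/mol. In its class 253 steps are computed alike, median move -2.3 kcal/mol; eight of ten are found in the span from -2.5 kcal/mol to -1.9 kcal/mol: this step lies inside that span. For a next step of this class computed alike, add the class's median to its barrier at B3LYP-D3(BJ)/def2-SVP and allow 0.4 kcal/mol either way for the barrier at B3LYP-D3(BJ)/def2-TZVP: of the steps counted, eight of ten or more bear that out. Before anything is added, this step's two barriers stand 2.0 kcal/mol apart; the sum with the median, 39.4 kcal/mol, is 0.3 kcal/mol off, within the allowance. The 253 steps counted do not include this step.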